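`C[C:1](=[CH2:3])[CH:2]=[O:5].C1[CH:4]=[CH:6]1>>C[C:1]1=[CH:2][O:5][C@@H:6]2C[C@@H:4]2[CH2:3]1`

`C[C:1](=[CH2:3])[C:2](C)=[O:5].C1[CH:4]=[CH:6]1>>C[C:1]1=[C:2](C)[O:5][C@@H:6]2C[C@@H:4]2[CH2:3]1`

The two reactions shown share their class: either one, taken from left to right as drawn, is a hetero-Diels-Alder reaction of a heterodiene with an alkene.

In both reactions the left-hand side pairs the same three-membered carbon ring, with its C4-C6 double bond, and an open-chain heterodiene in which C1 is double-bonded to C3 and C2 is double-bonded to O5. The right-hand side of each is one bicyclic molecule: a six-membered ring of C1, C2, O5, C6, C4 and C3, fused to the three-membered ring through C4-C6. The bonds C3-C4 and O5-C6 are new on the right-hand side. C3-C1, C2-O5 and C4-C6 each drop to a single bond, and C1-C2 rises to a double bond. The group on C1 is a formyl group in the formyl member and an acetyl group in the acetyl member. The change lies on C2, which bears a hydrogen in the formyl member and a methyl group in the acetyl member. That substituent stands on an atom whose bonds change on each side; on the right-hand side, C2 is the ring atom between C1 and O5.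

What is compared throughout is the electronic reaction energy at B3LYP-D3(BJ)/def2-SVP; lower means further towards the negative; at 1.0 kcal/mol or less apart, two reaction energies are too close to call; the same structures, those optimised in the gas phase, are used in both media; either member's reaction energy is a difference between the separate, relaxed molecules of the two sides: right-hand side less left-hand side. In the gas phase, -54.9 kcal/mol is computed as the reaction energy of the formyl member, -53.2 kcal/mol as that of the acetyl member: a difference of 1.7 kcal/mol, and the formyl member lies lower. The reaction energies in a conductor-like polarizable continuum model of toluene are -53.5 kcal/mol (the formyl member) and -51.5 kcal/mol (the acetyl member), so that the formyl member lies 2.0 kcal/mol lower. The difference, the acetyl member's reaction energy less the formyl member's, is itself a reaction energy: that of a formal exchange, the acetyl member's reaction run forwards and the formyl member's run backwards. The formyl member's reaction energy shifts by +1.4 kcal/mol between the gas phase and the conductor-like model of toluene; the acetyl member's shifts by +1.7 kcal/mol; the difference reads +1.7 kcal/mol in the gas phase and +2.0 kcal/mol in the conductor-like model of toluene and so changes by 0.3 kcal/mol. From 141 reactions of this class 112 pairs were formed and counted: 0.3 kcal/mol is the median size of a difference's change, 1.4 kcal/mol that of a reaction energy's shift; in eight pairs out of ten the change is 0.7 kcal/mol or less; a lower member is named in the gas phase in 76 pairs; in the conductor-like model of toluene that member stays lower in 74, gives way in none, and the call is too close in 2; that count includes this pair. Looking ahead to the next pair of this class, the difference in the conductor-like model of toluene can be put equal to the one in the gas phase, a rule that is off by 0.7 kcal/mol or less eight times out of ten; of the 76 ranked pairs the ranking survives in 74; for a single reaction energy the median shift is 1.4 kcal/mol, two times the difference's 0.3 kcal/mol or more; the counts compare one setting with the other and give no verdict on the continuum model. This pair's own difference changes by 0.3 kcal/mol between the two settings, within the rule's 0.7 kcal/mol; in the gas phase as in the conductor-like model of toluene, the lower reaction energy belongs to the formyl member.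

How often such an estimate holds was counted on some computed cases of the class; for further cases it may hold less often.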